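Let us begin with what the forecaster could see: the two structures, the bonds that change, the level and the medium. It saw no number from the calculation. Here is the step on the board: `C/[C:1](=[CH:9]/[C:3](CC#N)=[O:2])[O:8][SiH:6](C)C>>C[C:1](/[CH:9]=[C:3](/CC#N)[O:2][SiH:6](C)C)=[O:8]`. The step drawn here, read from left to right, is a 1,5-shift of a silyl group between the two oxygens of a silyl enol ether of a 1,3-dicarbonyl compound.

We read the left side first. Silicon, with one hydrogen and two methyl groups, sits on O8. O8 is joined to C1, which bears a methyl group, and C1 is double-bonded to C9. C9 is joined to C3, which holds the carbonyl oxygen O2 and a cyanomethyl group. On the right side silicon sits on O2, and the double bonds have moved. So O2-Si6 forms and O8-Si6 breaks. Along the backbone, C1-O8 rises to a double bond and C3-C9 rises to a double bond, while O2-C3 drops to a single bond and C9-C1 drops to a single bond.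

What can a chemist make of this from the drawing alone? The forecaster pictured silicon passing from O8 to O2 in one move. It reasoned that O2 would attack silicon while O8 departed. The forecaster argued that a small silicon should readily expand its coordination. It thought that this should keep the barrier down. The forecaster reasoned that the methyl and cyanomethyl groups would make the two ends slightly unequal. It expected the two silyl enol ethers to be close in energy, with the right side perhaps slightly disfavored. A step so near balance should place the transition state in the middle. Both silicon-oxygen distances should be stretched beyond a normal single bond and still short of being broken. The forecaster inferred that the forming O2-Si6 should be a little longer than the breaking O8-Si6, since the shift should run slightly uphill, but this reasoning mistakenly reverses Hammond's postulate, by which an uphill step points to a later transition state and a shorter forming bond.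

Now we turn to the calculation. It locates a saddle point with a single imaginary frequency of 138i cm-1. O2-Si6 makes up 51% of the stretching of the two forming and breaking bonds in the imaginary mode, and O8-Si6 makes up 49% of the stretching of the two forming and breaking bonds in the imaginary mode.

We take the departing oxygen on the board. The left side holds O8-Si6 at 1.72 Å at the reactant end of the path. The optimised saddle point has O8-Si6 at 1.92 Å at the transition state. The forecast of 1.97 Å for O8-Si6 was 0.05 Å too long, which counts as a hit.

Over on the arriving oxygen we find O2-Si6 at 1.95 Å. The forecast of 2.05 Å for O2-Si6 was 0.10 Å too long, which counts as a hit. On the right side of the board we write O2-Si6 at 1.73 Å at the product end of the path. O2-Si6 at the transition state, 1.95 Å, and O8-Si6, 1.92 Å, are about the same.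

Next comes the energy. Barriers are counted from the minimum at the reactant end of the path; unless something else is named they are given in electronic energy, in the gas phase, at ωB97M-V/def2-TZVP//B3LYP-D3(BJ)/def2-SVP. For the overall balance of the step we write down a reaction energy of 0.3 kcal/mol in electronic energy between the minima at the two ends of the path at ωB97M-V/def2-TZVP//B3LYP-D3(BJ)/def2-SVP in the gas phase. The climb comes out as a barrier in electronic energy above the minimum at the reactant end of the path at ωB97M-V/def2-TZVP//B3LYP-D3(BJ)/def2-SVP in the gas phase that comes to 7.6 kcal/mol. The blind forecast of 20.0 kcal/mol for the barrier in electronic energy above the minimum at the reactant end of the path at ωB97M-V/def2-TZVP//B3LYP-D3(BJ)/def2-SVP in the gas phase was 12.4 kcal/mol too high.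

That leaves the question of how far the bonds have come. The bond orders are of Wiberg's kind, in the IAO basis and the charges are IAO charges, at B3LYP-D3(BJ)/def2-SVP. Around silicon we read an O2-Si6 bond order of 0.44 at the transition state beside an O8-Si6 bond order of 0.45. Along the carbon backbone we read a C3-C9 bond order of 1.38 beside a C9-C1 bond order of 1.33. The two carbon-oxygen bonds show a C1-O8 bond order of 1.41 and an O2-C3 bond order of 1.41.

Now we put the charges on the board in pairs. Silicon shows 1.15 e on Si6 at the reactant end of the path and 1.13 e on Si6 at the transition state. For O8 we have -0.53 e on O8 at the reactant end of the path and -0.47 e on O8 at the transition state. For O2 we have -0.45 e on O2 at the reactant end of the path and -0.46 e on O2 at the transition state.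

Back to the two bonds at silicon. O2-Si6 stands at 61% of its change in bond order, and O8-Si6 stands at 37% of its change in bond order. On average the two forming and breaking bonds stand at 49% of their change in bond order. The step has a synchronicity of 0.76 at the transition state. The blind forecast that the transition state would be central holds: the transition state is central.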